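In `C=[C:8]=[C:3](C)C[NH:6][C:5](C)=O>>C=[C:8]([C:5](C)=O)[C:3]1(C)C[NH:6]1` the bonds to be made are C5-C8 and N6-C3, and the bond to be broken is N6-C5. The steps classed with this one are steps that start from one molecule, taken from two public data sets and computed anew; they share one pattern of bonds with it: a carbon-carbon bond forms, a carbon-nitrogen bond forms, a carbon-nitrogen bond breaks and a carbon-carbon double bond becomes a single bond. The class takes in which changing bonds share an atom and leaves out all else in a structure; in size the members go up to 10 non-hydrogen atoms. The reactant `C=[C:8]=[C:3](C)C[NH:6][C:5](C)=O` holds an allene and a secondary amide in one molecule. C8 is the central allene carbon, doubly bonded to a terminal methylene carbon and to C3. C3 carries a methyl group and a methylene link to N6. N6 bears one hydrogen and the carbonyl carbon C5, and C5 carries a methyl group and the carbonyl oxygen. In the step the acetyl unit around C5 passes from N6 to C8, and C3-C8 drops to a single bond. At the saddle point C3, C8, C5 and N6 form a ring of four atoms. The product `C=[C:8]([C:5](C)=O)[C:3]1(C)C[NH:6]1` is an aziridine, and its new three-membered ring consists of C3, N6 and the former methylene link. N6 is now a ring nitrogen with one hydrogen, and C3 is a ring carbon bearing a methyl group and C8. C8 is an alkene carbon bearing the terminal methylene and C5, which is now a ketone carbon. Electronic energies in the gas phase, barriers from the minimum at the reactant end of the path; both levels on geometries from B3LYP-D3(BJ)/def2-SVP. At B3LYP/def2-SVP this step's barrier is 71.6 kcal/mol, at B3LYP-D3(BJ)/def2-SVP 69.8 kcal/mol: a move by -1.8 kcal/mol. The 182 steps of its class computed alike show -0.7 kcal/mol in the median for that change, eight of ten between -1.8 kcal/mol and +0.2 kcal/mol: this step lies at the lower edge of that span. Here the allowance outweighs the class's median move, -0.7 kcal/mol; take the barrier at B3LYP/def2-SVP of a next step computed alike and add the median of its class; the barrier at B3LYP-D3(BJ)/def2-SVP should lie within 1.1 kcal/mol of that: the sum lay that near in eight of ten or more of the steps counted. Left as it stands, this step's 71.6 kcal/mol at B3LYP/def2-SVP lies 1.8 kcal/mol from its barrier at B3LYP-D3(BJ)/def2-SVP; the sum with the median, 70.9 kcal/mol, is 1.1 kcal/mol off, within the allowance. This step belongs to the 182 steps counted.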